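What happens to the barrier of this ketone reduction when the 3-furyl group on the carbonyl carbon is replaced by an oxazol-2-yl group?

Good question; let us begin with the drawings. The 3-furyl member runs as `COC[NH2+:8][BH3-:6].C[C:4](c1ccoc1)=[O:7]>>COC[NH:8][BH2:6].C[C@H:4](c1ccoc1)[OH:7]`. The oxazol-2-yl member runs as `COC[NH2+:8][BH3-:6].C[C:4](c1ncco1)=[O:7]>>COC[NH:8][BH2:6].C[C@H:4](c1ncco1)[OH:7]`. The partner is the same in both, `[BH3-:6][NH2+:8]COC`: N8 carries H8, and B6, bonded to N8, carries H6. In the ketone, C4 carries a methyl group, O7 and the ring that varies. The varied group stands directly on C4, an atom that gains a bond.

Reading the bonds off the drawing, H6 passes from B6 to C4 and H8 passes from N8 to O7. H6-C4 and H8-O7 form, B6-H6 and H8-N8 break, and C4-O7 drops to a single bond. Both varied rings have five atoms. In the 3-furyl group the ring atom bonded to C4 has two carbon neighbours. In the oxazol-2-yl group that atom sits between the ring nitrogen and the ring oxygen.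

From these structures the forecaster reasoned that the 3-furyl ring would feed electron density toward the carbonyl. That should leave C4 less electrophilic toward the incoming hydrogen. The forecaster expected the oxazol-2-yl ring to pull electron density away from C4. The forecaster reasoned that delivery of H6 to such a carbon would be easier. The forecaster expected the oxazol-2-yl member to have the lower barrier. It also guessed how wide the gap between the two barriers would be.

For the energies that come now, unless the sentence names something else, read every energy as electronic energy at ωB97M-V/def2-TZVP on geometries from B3LYP-D3(BJ)/def2-SVP in the gas phase and every barrier as measured from the separated molecules. On the direction of the effect, the blind forecast that the oxazol-2-yl member would have the lower barrier holds: the barrier in electronic energy above the separated molecules at ωB97M-V/def2-TZVP//B3LYP-D3(BJ)/def2-SVP in the gas phase for the 3-furyl member, 9.8 kcal/mol, is higher than that for the oxazol-2-yl member, 7.4 kcal/mol. The blind forecast of 2.5 kcal/mol for the gap by which the oxazol-2-yl member would lie below the other, both barriers taken in electronic energy above the separated molecules at ωB97M-V/def2-TZVP//B3LYP-D3(BJ)/def2-SVP in the gas phase, came out 0.1 kcal/mol too large, which counts as a hit. In the calculation, the barrier in electronic energy above the separated molecules at ωB97M-V/def2-TZVP//B3LYP-D3(BJ)/def2-SVP in the gas phase of the 3-furyl member lies 2.4 kcal/mol above that of the oxazol-2-yl member.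

The next thing to look at is each transition state, bond by bond. The charges are IAO charges and the bond orders are of Wiberg's kind, in the IAO basis, at B3LYP-D3(BJ)/def2-SVP. The varied group stands on C4. The hydrogen arriving at C4 is H6, and its two bonds are B6-H6 and H6-C4. At the transition state of the 3-furyl member, B6-H6 and H6-C4 are about equally far along, and B6-H6 and H6-C4 are about equally far along at the transition state of the oxazol-2-yl member. Then look at H8, moving from N8 to O7. At the transition state of the 3-furyl member, H8-O7 and H8-N8 are about equally far along, and H8-O7 and H8-N8 are about equally far along at the transition state of the oxazol-2-yl member. Now set the two breaking bonds, B6-H6 and H8-N8, side by side. At the transition state of the 3-furyl member, H8-N8 is less advanced than B6-H6, and at the transition state of the oxazol-2-yl member, B6-H6 is further along than H8-N8.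

As to where the saddle point sits on the path, the transition state is central in both members. Looking across both members at once, the two members are about the same in the mean share of their change in bond order that the four forming and breaking bonds have made, the charge on H8, the charge on N8, the charge on B6, the charge on H6, the charge on C4, the charge on O7 and the synchronicity, all at the transition state.

The step leaves behind the same boron-nitrogen product, `BNCOC`, and an alcohol in each member, `C[C@@H](O)c1ccoc1` and `C[C@@H](O)c1ncco1`. For that end of the path, the reaction energy in electronic energy between the separate, relaxed molecules of the two sides at ωB97M-V/def2-TZVP//B3LYP-D3(BJ)/def2-SVP in the gas phase for the oxazol-2-yl member, -21.8 kcal/mol, is lower than that for the 3-furyl member, -16.3 kcal/mol. Finally, the barrier in electronic energy above the separated molecules at B3LYP-D3(BJ)/def2-SVP in the gas phase for the oxazol-2-yl member, 1.1 kcal/mol, is lower than that for the 3-furyl member, 3.2 kcal/mol.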